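In the reaction `CC(C)[C-:2]([CH:9]=[CH2:7])[N+:5]#[C:3]C>>CC(C)[C:2]1=[CH:9][CH2:7][C:3](C)=[N:5]1`, C2 bears a formal negative charge and carries an isopropyl group, a vinyl group and N5, which bears a formal positive charge. N5 is triply bonded to C3, and C3 carries a methyl group. The vinyl group is attached to C2 through C9, and its methylene end is C7. The step drawn here, read from left to right, is a 1,5-electrocyclisation of a C-vinyl nitrile ylide. The drawn change joins the methylene end to the methyl-bearing carbon: C3-C7 forms. In the same step, C2-C9 rises to a double bond, C9-C7 drops to a single bond and C3-N5 drops to a double bond. The product `CC1=NC(C(C)C)=CC1` contains a five-membered ring, and the formal charges of the starting structure are absent from it.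

The drawn structures leave the energies open. How high is the saddle point on the way to this ring? How far does that number move on the same geometries when the level of theory changes, and how far when a continuum solvent is added? Where, in energy, does the step end?

What follows is electronic energy at ωB97M-V/def2-TZVP on geometries from B3LYP-D3(BJ)/def2-SVP in the gas phase wherever nothing else is named, with each barrier counted from the reactant at its lowest located minimum. The ring closure meets a barrier in electronic energy above the reactant at its lowest located minimum at ωB97M-V/def2-TZVP//B3LYP-D3(BJ)/def2-SVP in the gas phase that comes to 9.7 kcal/mol. The same structures can be evaluated at other levels of theory. Keeping the structures of the saddle point and of the minima on both sides as B3LYP-D3(BJ)/def2-SVP gave them, the barrier in electronic energy above the reactant at its lowest located minimum in the gas phase is 12.7 kcal/mol at B3LYP-D3(BJ)/def2-SVP, 12.2 kcal/mol at B3LYP/6-31G(d), 12.5 kcal/mol at M06-2X/6-31G(d), 11.9 kcal/mol at PBE0-D3(BJ)/def2-SVP and 9.7 kcal/mol at ωB97M-V/def2-TZVP. Each of these levels can also be set against the level that produced the geometries. In one such comparison, going from B3LYP-D3(BJ)/def2-SVP to B3LYP/6-31G(d)//B3LYP-D3(BJ)/def2-SVP, in electronic energy in the gas phase, moves the barrier, counted from the reactant at its lowest located minimum, by 0.5 kcal/mol, which counts as about the same. In a second, going from B3LYP-D3(BJ)/def2-SVP to M06-2X/6-31G(d)//B3LYP-D3(BJ)/def2-SVP, in electronic energy in the gas phase, moves the barrier, counted from the reactant at its lowest located minimum, by 0.2 kcal/mol, which counts as about the same. Next, going from B3LYP-D3(BJ)/def2-SVP to PBE0-D3(BJ)/def2-SVP//B3LYP-D3(BJ)/def2-SVP, in electronic energy in the gas phase, moves the barrier, counted from the reactant at its lowest located minimum, by 0.8 kcal/mol, which counts as about the same.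

Continuum solvent enters last, with two models for each of two solvents. With the first model, going from the gas phase to a conductor-like polarizable continuum model of acetonitrile at B3LYP-D3(BJ)/def2-SVP, in electronic energy, moves the barrier, counted from the reactant at its lowest located minimum, by 0.4 kcal/mol, which counts as about the same. With the second, going from the gas phase to the SMD (solvation model based on density) continuum model of acetonitrile at B3LYP-D3(BJ)/def2-SVP, in electronic energy, moves the barrier, counted from the reactant at its lowest located minimum, by 0.4 kcal/mol, which counts as about the same. For the other solvent, going from the gas phase to a conductor-like polarizable continuum model of toluene at B3LYP-D3(BJ)/def2-SVP, in electronic energy, moves the barrier, counted from the reactant at its lowest located minimum, by 0.2 kcal/mol, which counts as about the same. Likewise, going from the gas phase to the SMD (solvation model based on density) continuum model of toluene at B3LYP-D3(BJ)/def2-SVP, in electronic energy, moves the barrier, counted from the reactant at its lowest located minimum, by 0.2 kcal/mol, which counts as about the same.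

Where does the closure lead? The step has a reaction energy of -52.9 kcal/mol in electronic energy between the minima at the two ends of the path at ωB97M-V/def2-TZVP//B3LYP-D3(BJ)/def2-SVP in the gas phase. It also has a reaction energy of -43.9 kcal/mol in electronic energy between the minima at the two ends of the path at B3LYP-D3(BJ)/def2-SVP in the gas phase.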